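`COC[C:8]1=[CH:9][C:7](=O)[C@H:3]1[Si](C)(C)C>>COC/[C:8]([CH:9]=[C:7]=O)=[CH:3]/[Si](C)(C)C`

`C[Si](C)(C)[C@@H:3]1[C:7](=O)[CH:9]=[C:8]1OC(F)(F)F>>C[Si](C)(C)/[CH:3]=[C:8](/OC(F)(F)F)[CH:9]=[C:7]=O`

The two reactions drawn here belong to one class: read from left to right, each is an electrocyclic ring opening of a cyclobutenone to a vinylketene.

In both reactions the same ring stands at the start: a four-membered carbon ring made of C3, C7, C9 and C8. C7 carries the ketone oxygen, C8 and C9 share the ring double bond, and C3 carries a hydrogen and a trimethylsilyl group. C3 is joined to both C7 and C8. The methoxymethyl member and the trifluoromethoxy member go through the same bond changes. C7-C3 breaks, and it is the one bond that breaks; no new bond forms between atoms that were apart. C8-C3 rises to a double bond, C7-C9 rises to a double bond, and C9-C8 drops to a single bond. The one group that differs sits on C8: the methoxymethyl member has a methoxymethyl group there, bound through its methylene carbon, and the trifluoromethoxy member has a trifluoromethoxy group, bound through its oxygen. C8 is no end of the breaking bond; it stands next to C3, which is one end. Each product is an open chain: C3, bearing its hydrogen and silyl group, is double-bonded to C8, which keeps its group, and C9 links C8 to the ketene carbon C7, which keeps its oxygen.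

A barrier means, for both members, the height above the reactant at its lowest located minimum; a gap is called only where it is larger than 1.0 kcal/mol; both media use one set of geometries, optimised in the gas phase; all barriers here are electronic energies from one level, B3LYP-D3(BJ)/def2-SVP.

The methoxymethyl member comes to a barrier of 21.7 kcal/mol in the gas phase, the trifluoromethoxy member to one of 19.7 kcal/mol: the two lie 2.0 kcal/mol apart, and the trifluoromethoxy member has the lower barrier.

In a conductor-like polarizable continuum model of toluene the barrier is 22.2 kcal/mol for the methoxymethyl member and 20.7 kcal/mol for the trifluoromethoxy member; the trifluoromethoxy member's is the lower by 1.5 kcal/mol.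

The barriers move by +0.5 kcal/mol for the methoxymethyl member and by +1.0 kcal/mol for the trifluoromethoxy member between the gas phase and the conductor-like model of toluene; the gap, the trifluoromethoxy member's barrier less the methoxymethyl member's, goes from -2.0 kcal/mol to -1.5 kcal/mol: a move of 0.5 kcal/mol.

Over 350 counted pairs, made of 307 reactions of this class, the sizes of the moves have these medians: 0.8 kcal/mol for a barrier, 0.2 kcal/mol for a gap; for eight of ten gaps the move is 0.4 kcal/mol or less; counted over the 237 pairs whose gap is called in the gas phase: the same order in the conductor-like model of toluene in 224, the other order in none, too close to call in 13; this pair is one of those counted.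

Should a further pair of this class come up, the estimate of the gap in the conductor-like model of toluene is the gap in the gas phase, to within 0.4 kcal/mol in eight cases of ten; a single barrier is another matter: its median move, 0.8 kcal/mol, is at least twice the gap's, 0.2 kcal/mol; what is counted is what the change of medium does to a pair's gap, not the error of the continuum model.

This pair's gap moves by 0.5 kcal/mol, beyond the allowance of 0.4 kcal/mol; the trifluoromethoxy member has the lower barrier in the gas phase and in the conductor-like model of toluene alike: the order holds.

How often such an estimate holds was counted on some computed cases of the class; for further cases it may hold less often.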